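Student: When I read a barrier for the addition of `[CH2:7]=[CH:1]/[CH:9]=[CH:6]/C` to `[CH2:4]=[CH:3]C(=O)OC`, how much does the number depend on the level that stands behind it?

Tutor: Let us begin with the bonds. Two new bonds are made: C7-C4 forms and C6-C3 forms. None of the old bonds breaks outright. Inside the diene, C7-C1 drops to a single bond and C9-C6 drops to a single bond, while C1-C9 rises to a double bond. In the acrylate, C4-C3 drops to a single bond. With the labels in place the step reads `C/[CH:6]=[CH:9]/[CH:1]=[CH2:7].COC(=O)[CH:3]=[CH2:4]>>COC(=O)[C@@H:3]1[C@@H:6](C)[CH:9]=[CH:1][CH2:7][CH2:4]1`.

C7 and C6 are the two ends of the four-carbon chain of the diene, and C4 and C3 are the two alkene carbons of the ester, so a ring closes. The product `COC(=O)[C@H:3]1[CH2:4][CH2:7][CH:1]=[CH:9][C@@H:6]1C` is a cyclohexene that carries the methyl group on C6 and the ester group on the neighbouring C3. At the saddle point the reacting atoms form a ring of six atoms, with the diene s-cis and the approach exo.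

Now to what your question is really about. The saddle point and the minima on both sides were optimised at B3LYP-D3(BJ)/def2-SVP in the gas phase. Every other level named below is a single point on those same geometries. That leaves several things open. How high is the barrier at the geometry's own level? What does each of the other levels make of it? How much energy does the ring closure give back? And by how much does each level shift the barrier against the starting one?

A word on conventions before any number: energies are given in electronic energy at B3LYP-D3(BJ)/def2-SVP in the gas phase, unless something else is named, and a barrier is counted from the separated molecules.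

For the barriers, on the geometries optimised at B3LYP-D3(BJ)/def2-SVP, the saddle point's and those of the minima on both sides, the barrier in electronic energy above the separated molecules in the gas phase comes to 9.0 kcal/mol at B3LYP-D3(BJ)/def2-SVP, 13.2 kcal/mol at B3LYP-D3(BJ)/def2-TZVP, 13.1 kcal/mol at ωB97X-D/def2-SVP and 16.8 kcal/mol at ωB97X-D/def2-TZVP.

The reaction energies deserve a paragraph of their own. At the geometry's own level the calculation finds a reaction energy of -44.0 kcal/mol in electronic energy between the separate, relaxed molecules of the two sides at B3LYP-D3(BJ)/def2-SVP in the gas phase. Next stands a reaction energy of -36.5 kcal/mol in electronic energy between the separate, relaxed molecules of the two sides at B3LYP-D3(BJ)/def2-TZVP//B3LYP-D3(BJ)/def2-SVP in the gas phase. Then comes a reaction energy of -51.7 kcal/mol in electronic energy between the separate, relaxed molecules of the two sides at ωB97X-D/def2-SVP//B3LYP-D3(BJ)/def2-SVP in the gas phase. The fourth entry is a reaction energy of -44.8 kcal/mol in electronic energy between the separate, relaxed molecules of the two sides at ωB97X-D/def2-TZVP//B3LYP-D3(BJ)/def2-SVP in the gas phase.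

Now the shifts of the barrier, in the same order of levels. Going from B3LYP-D3(BJ)/def2-SVP to B3LYP-D3(BJ)/def2-TZVP//B3LYP-D3(BJ)/def2-SVP, in electronic energy in the gas phase, raises the barrier, counted from the separated molecules, by 4.2 kcal/mol. Going from B3LYP-D3(BJ)/def2-SVP to ωB97X-D/def2-SVP//B3LYP-D3(BJ)/def2-SVP, in electronic energy in the gas phase, raises the barrier, counted from the separated molecules, by 4.1 kcal/mol. Going from B3LYP-D3(BJ)/def2-SVP to ωB97X-D/def2-TZVP//B3LYP-D3(BJ)/def2-SVP, in electronic energy in the gas phase, raises the barrier, counted from the separated molecules, by 7.8 kcal/mol.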